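Before any energy, the drawing has to be read: `COC(=O)[C:9]1=[C:7](F)[C@@H:3]2CC[C@H:6]1[C:1]2=[O:5]>>COC(=O)[C:9]1=[CH:6]CC[CH:3]=[C:7]1F.[C-:1]#[O+:5]`. C1 is the ketone carbon, O5 is its oxygen, and C1 bridges C3 and C6. Next to C3 stands C7, which carries the fluorine. Next to C6 stands C9, which carries the ester group. C7 and C9 are joined by a double bond, and two methylene groups link C3 and C6 as well. Leaving C1 aside, the drawing shows a six-membered ring, and that ring is still there in the product.

What has to be known next is which bonds are at stake. C3-C1 breaks, and C6-C1 breaks. C3-C7 rises to a double bond. C9-C6 rises to a double bond. C7-C9 drops to a single bond. C1-O5 becomes the triple bond of carbon monoxide. The step drawn here, read from left to right, is a cheletropic loss of carbon monoxide from a cyclic ketone to a diene.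

What does a barrier for this step rest on? The saddle point and the minima on both sides were optimised at B3LYP-D3(BJ)/def2-SVP, and every other level here is a single point on those structures. So how far does the barrier differ from level to level? Which sign does each shift carry, and of what size? Unless something else is named, an energy here is an electronic energy at B3LYP-D3(BJ)/def2-SVP in the gas phase, and a barrier is counted from the reactant at its lowest located minimum.

The shifts come first, one level at a time. In electronic energy in the gas phase, the change from B3LYP-D3(BJ)/def2-SVP to PBE0-D3(BJ)/def2-TZVP//B3LYP-D3(BJ)/def2-SVP raises the barrier, counted from the reactant at its lowest located minimum, by 4.4 kcal/mol. The second single point needs the same check. In electronic energy in the gas phase, the change from B3LYP-D3(BJ)/def2-SVP to ωB97X-D/def2-SVP//B3LYP-D3(BJ)/def2-SVP raises the barrier, counted from the reactant at its lowest located minimum, by 7.9 kcal/mol.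

A shift alone leaves the barrier itself unstated, so how high does the saddle point stand at each level? With the saddle point and the minima on both sides kept as optimised at B3LYP-D3(BJ)/def2-SVP, the barrier in electronic energy above the reactant at its lowest located minimum in the gas phase comes to 33.8 kcal/mol at B3LYP-D3(BJ)/def2-SVP, 38.2 kcal/mol at PBE0-D3(BJ)/def2-TZVP and 41.7 kcal/mol at ωB97X-D/def2-SVP.

What remains open is the balance between the two sides of the step, away from the saddle point. For this question the cyclic ketone stands on one side, and the diene and carbon monoxide stand on the other as separate molecules. The calculation assigns the step an 11.4 kcal/mol reaction energy in electronic energy between the separate, relaxed molecules of the two sides at B3LYP-D3(BJ)/def2-SVP in the gas phase. The next single point brings a 17.7 kcal/mol reaction energy in electronic energy between the separate, relaxed molecules of the two sides at PBE0-D3(BJ)/def2-TZVP//B3LYP-D3(BJ)/def2-SVP in the gas phase. The remaining single point brings a 15.2 kcal/mol reaction energy in electronic energy between the separate, relaxed molecules of the two sides at ωB97X-D/def2-SVP//B3LYP-D3(BJ)/def2-SVP in the gas phase. Outside that comparison, ωB97M-V/def2-TZVP, which benchmarks usually find more accurate, gives this step a reaction energy of +7.6 kcal/mol on the same geometries. ωB97M-V/def2-TZVP also gives this step a barrier of 36.7 kcal/mol, though there it is not clearly the better level.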